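`CC(=O)[N-:7][N+:3](C)=[CH2:6].COC[CH:5]=[CH2:1]`

C6-C1 and N7-C5 are the bonds to be made, and C6-N3 and C1-C5 the bonds to be changed, in the reaction `CC(=O)[N-:7][N+:3](C)=[CH2:6].COC[CH:5]=[CH2:1]>>COC[C@H:5]1[N:7](C(C)=O)[N:3](C)[CH2:6][CH2:1]1`. The step drawn here, read from left to right, is a 1,3-dipolar cycloaddition of an azomethine imine to an alkene. On the left stands `[CH2:6]=[N+:3](C)[N-:7]C(C)=O`, a neutral molecule with two formal charges: N7 carries the negative charge and bears an acetyl group, while N3 carries the positive charge, bears a methyl group and is doubly bonded to the methylene carbon C6. Its partner is `[CH2:1]=[CH:5]COC`, with a terminal double bond between C5 and the methylene carbon C1; C5 bears one hydrogen and a methoxymethyl group. On the right stands `COC[C@@H:5]1[CH2:1][CH2:6][N:3](C)[N:7]1C(C)=O`, an uncharged molecule with a saturated five-membered ring of three carbons and two adjacent nitrogens. C6-C1 forms between the two methylene carbons. N7-C5 forms between the nitrogen with the acetyl group and the carbon with the methoxymethyl group. C6-N3 drops to a single bond, and C1-C5 drops to a single bond. The formal charges on N7 and N3 are gone in the product. C5 is the one stereocentre of the product, drawn as a single enantiomer. The comparison is of electronic energies in the gas phase; each reaction energy is taken between the separate, relaxed molecules of the two sides; the geometries come from B3LYP-D3(BJ)/def2-SVP and stay the same at both levels. At B3LYP-D3(BJ)/def2-SVP this step's reaction energy is -52.7 kcal/mol; at B3LYP-D3(BJ)/def2-TZVP it is -43.4 kcal/mol; that is a shift of +9.3 kcal/mol. For this class (238 counted steps), the median shift is +8.8 kcal/mol, with eight of ten between +8.0 kcal/mol and +10.1 kcal/mol; this step is among those counted and lies inside that span. As to a further step of the class, the reaction energy at B3LYP-D3(BJ)/def2-TZVP is estimated as the one at B3LYP-D3(BJ)/def2-SVP plus 8.8 kcal/mol, with a margin of 1.3 kcal/mol, that span's farthest reach from its median; it is the shift's spread that the margin measures: how near either level comes to the true value is another matter. Worked on this step, -52.7 kcal/mol plus 8.8 kcal/mol makes -43.9 kcal/mol, against -43.4 kcal/mol at B3LYP-D3(BJ)/def2-TZVP, a gap of 0.5 kcal/mol, inside the margin.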